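The phenyl member: `C[C:5](c1ccccc1)=[N+:1]=[N-:7].[CH:8]#[CH:2]>>C[C@:5]1(c2ccccc2)[N:1]=[N:7][CH:2]=[CH:8]1`. The cyano member: `C[C:5](C#N)=[N+:1]=[N-:7].[CH:8]#[CH:2]>>C[C@:5]1(C#N)[N:1]=[N:7][CH:2]=[CH:8]1`.

Read from left to right, both reactions drawn here are of one class: each is a 1,3-dipolar cycloaddition of a diazo compound to an alkyne.

Both reactions share one partner, ethyne, whose two carbon atoms, C8 and C2, each carry one hydrogen. Both also share the diazo unit: C5 is doubly bonded to N1, and N1 is doubly bonded to the terminal N7, with a formal positive charge on N1 and a formal negative charge on N7. C5 also carries a methyl group in each reaction. Two bonds form, C5-C8 and N7-C2, and they close a five-membered ring of C5, N1, N7, C2 and C8. No bond breaks. C5-N1 drops to a single bond, and C8-C2 drops to a double bond. The one group that is changed is the remaining substituent on C5: a phenyl ring in the phenyl member, a cyano group in the cyano member. This group sits directly on C5, an atom that gains a bond, and it is attached through carbon in both members. Each product is a ring with a nitrogen-nitrogen double bond and a carbon-carbon double bond. C5 is its one saturated ring atom, a stereocentre bearing the methyl group, the changed group, N1 and C8.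

Each structure is the one optimised in the gas phase, with the solvent model added by a single-point calculation; the two barriers have the same kind of zero: the separated molecules; at 1.0 kcal/mol or less a gap counts as too close to call; electronic energy and the level B3LYP-D3(BJ)/def2-SVP apply to every barrier here.

In the gas phase, the phenyl member has a barrier of 11.6 kcal/mol and the cyano member one of 13.1 kcal/mol: the phenyl member has the lower barrier, by 1.5 kcal/mol.

The phenyl member comes to a barrier of 12.5 kcal/mol in a conductor-like polarizable continuum model of toluene, the cyano member to one of 14.4 kcal/mol; the gap is 1.9 kcal/mol, and the lower barrier is the phenyl member's.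

Set against the gas phase, the conductor-like model of toluene moves the phenyl member's barrier by +0.9 kcal/mol and the cyano member's by +1.3 kcal/mol: the gap (the cyano member's barrier less the phenyl member's) goes from +1.5 kcal/mol to +1.9 kcal/mol and so moves by 0.4 kcal/mol.

For the 326 pairs counted in this class, which 312 reactions make up, a single barrier moves by a median of 0.9 kcal/mol, the gap of a pair by a median of 0.3 kcal/mol, signs left aside; eight of ten gaps stay within 0.7 kcal/mol; the order that is called in the gas phase, in 225 pairs, stands in the conductor-like model of toluene in 211, is turned round in none and is too close to call in 14; this pair is one of those counted.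

If a further pair of this class is in question, what the gap is in the gas phase serves as the estimate in the conductor-like model of toluene, and eight of ten stay within 0.7 kcal/mol of that; a barrier by itself moves by 0.9 kcal/mol in the median, at least twice as far as a gap (0.3 kcal/mol); the 0.7 kcal/mol comes from the spread of the gaps' moves and says nothing of the error of the continuum model.

Worked on this pair: a move of 0.4 kcal/mol, within the allowance of 0.7 kcal/mol; and the order stands: the lower barrier is the phenyl member's in the gas phase and in the conductor-like model of toluene.

How often such an estimate holds was counted on some computed cases of the class; for further cases it may hold less often.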